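How high is the barrier of `C[C@@H](C1CCC1)[CH:8]=[O+:1][BH-:6](C)C>>C[C@@H](C1CCC1)[CH2:8][O:1][B:6](C)C`, and what does its transition state look like?

The forecaster pictured B6 already bound to O1 and its hydrogen H6 moving across to C8. That is a good place for you to start too, with the drawing in front of you. On the left, C8 is doubly bonded to O1, O1 carries a formal positive charge, and B6 carries a formal negative charge along with two methyl groups and H6. C8 also bears a carbon with a methyl group and a cyclobutane ring. On the right, H6 has moved to C8, O1 stands between C8 and B6 through single bonds, and neither O1 nor B6 carries a formal charge any more. The H6-C8 bond forms, the B6-H6 bond breaks, and C8-O1 drops to a single bond. As drawn, from left to right, this step is a hydride shift from boron to carbon in the Lewis adduct of a borane and a carbonyl compound.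

Now follow the reasoning as it ran from those drawings alone. The forecaster reasoned that the two methyl groups on B6 would make the hydride easier to release. It expected that to lower the barrier. The forecaster reasoned that a weak B6-H6 bond and the carbonyl pi bond would be traded for a strong H6-C8 bond and a strong bond between B6 and O1. It concluded that the step should be clearly downhill. From that the forecaster inferred that the saddle point should come early. It expected B6-H6 to be stretched only modestly, H6-C8 to be still long and the carbonyl to be still largely intact. It guessed one figure for the barrier and one distance for each of those two bonds.

Let us see what the calculation makes of the same molecule. Energies come in at this point: what follows is free energy (harmonic, 1 atm) at M06-2X/def2-TZVP on geometries from B3LYP-D3(BJ)/def2-SVP in the gas phase wherever nothing else is named, with each barrier counted from the reactant at its lowest located minimum. For the whole step the calculation has a reaction energy in free energy (harmonic, 1 atm) between the separate, relaxed molecules of the two sides at M06-2X/def2-TZVP//B3LYP-D3(BJ)/def2-SVP in the gas phase that comes to -44.7 kcal/mol. One question about the surroundings comes next. Going from the gas phase to the SMD (solvation model based on density) continuum model of toluene at B3LYP-D3(BJ)/def2-SVP, in electronic energy, raises the barrier, counted from the reactant at its lowest located minimum, by 1.7 kcal/mol. Going from the gas phase to the SMD (solvation model based on density) continuum model of acetonitrile at B3LYP-D3(BJ)/def2-SVP, in electronic energy, raises the barrier, counted from the reactant at its lowest located minimum, by 3.9 kcal/mol.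

Back now to the height of the climb that you asked about. Keeping the structures of the saddle point and of the minima on both sides as B3LYP-D3(BJ)/def2-SVP gave them, the barrier in free energy (harmonic, 1 atm) above the reactant at its lowest located minimum in the gas phase is 11.2 kcal/mol at B3LYP-D3(BJ)/def2-SVP, 12.1 kcal/mol at B3LYP/6-31G(d), 11.1 kcal/mol at B3LYP-D3(BJ)/6-31G(d), 11.2 kcal/mol at M06-2X/6-31G(d) and 10.7 kcal/mol at M06-2X/def2-TZVP. The blind forecast of 12.0 kcal/mol for the barrier in free energy (harmonic, 1 atm) above the reactant at its lowest located minimum at M06-2X/def2-TZVP//B3LYP-D3(BJ)/def2-SVP in the gas phase lies 1.3 kcal/mol over the calculated value and counts as a hit.

With the height in hand, we can look at the atoms around the saddle point. Take the bond that breaks: the path has a B6-H6 distance of 1.23 Å at the reactant end of the path, then a B6-H6 distance of 1.26 Å at the transition state. The forecast of 1.33 Å for B6-H6 is 0.07 Å longer than the calculated value and counts as a hit. Now read the bond that forms from the other end of the path. This bond spans an H6-C8 distance of 1.11 Å at the product end of the path and an H6-C8 distance of 1.94 Å at the transition state. The forecast of 1.50 Å for H6-C8 is 0.44 Å shorter than the calculated value.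

We need one definition for the rest of the answer. The bond orders are of Wiberg's kind, in the IAO basis and the charges are IAO charges, at B3LYP-D3(BJ)/def2-SVP. With that settled, the two bonds that exchange the hydrogen carry a bond order of 0.80 for B6-H6 at the transition state and a bond order of 0.10 for H6-C8. The carbonyl bond and the link between boron and oxygen carry a bond order of 1.52 for C8-O1 and a bond order of 0.40 for B6-O1.

Charges fill in the view of the three atoms involved. H6 carries -0.07 e on H6 at the reactant end of the path, then -0.02 e on H6 at the transition state. C8 carries 0.29 e on C8 at the reactant end of the path, then 0.31 e on C8 at the transition state. B6 carries 0.08 e on B6 at the reactant end of the path, then 0.16 e on B6 at the transition state.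

What of the route as a whole? The path runs in two stages through a single transition state, with no minimum between them. The remaining question is what share of each change has been reached at the saddle point. H6-C8 stands at 10% of its change in bond order at the transition state, and B6-H6 stands at 15% of its change in bond order. On average the two forming and breaking bonds stand at 13% of their change in bond order, and the calculation adds a synchronicity of 0.78 at the transition state. As for the place of the saddle point on the path, the blind forecast that the transition state would be early holds: the saddle point is early.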